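The 3-chlorophenyl member: `Clc1cccc([C@H:1]([CH:9]=[CH2:5])[S:7][C:6]#[N:2])c1>>Clc1cccc(/[CH:1]=[CH:9]/[CH2:5][N:2]=[C:6]=[S:7])c1`

The cyclopentyl member: `C1CCC([C@@H:1]([CH:9]=[CH2:5])[S:7][C:6]#[N:2])C1>>C1CCC(/[CH:1]=[CH:9]/[CH2:5][N:2]=[C:6]=[S:7])C1`

Each of the two reactions drawn here, read from left to right, is a [3,3]-sigmatropic rearrangement of an allylic cyanate or thiocyanate to an isocyanate or isothiocyanate.

One change separates the two structures: the group on C1. In the 3-chlorophenyl member that group is a benzene ring with chlorine meta to C1; in the cyclopentyl member it is a saturated ring of five carbons, bonded to C1 through one ring carbon. The rest of each reactant is drawn alike. Both reactants are allylic thiocyanates: C1 carries one hydrogen, the group, a vinyl unit made of C9 and terminal C5, and the sulfur S7. S7 is bonded to C6, and C6 is triple-bonded to N2. The reacting atoms C1, C9, C5, N2, C6 and S7 form a ring of six atoms at the transition state. The bond changes are shared by both members. N2-C5 forms, joining the nitrile nitrogen to the vinyl terminus, and S7-C1 breaks. In the same step, C1-C9 rises to a double bond, C9-C5 drops to a single bond, and C6-S7 rises to a double bond. N2-C6 is triple in the reactant and double in the product. The varied group therefore sits directly on an atom that loses a bond. Each product is an allylic isothiocyanate, bonded through N2 to C5, with its C1-C9 double bond drawn trans.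

Which barrier is the lower is said only for gaps over 1.0 kcal/mol; every barrier below is an electronic energy at B3LYP-D3(BJ)/def2-SVP; the zero of both barriers is the reactant at its lowest located minimum; both media are asked on one set of geometries, optimised in the gas phase.

The 3-chlorophenyl member's barrier stands at 12.3 kcal/mol and the cyclopentyl member's at 16.3 kcal/mol in the gas phase, a gap of 4.0 kcal/mol with the 3-chlorophenyl member as the lower.

The 3-chlorophenyl member comes to a barrier of 11.8 kcal/mol in a conductor-like polarizable continuum model of toluene, the cyclopentyl member to one of 15.8 kcal/mol: the 3-chlorophenyl member has the lower one, by 4.0 kcal/mol.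

The change from the gas phase to the conductor-like model of toluene moves the 3-chlorophenyl member's barrier by -0.5 kcal/mol and the cyclopentyl member's by -0.5 kcal/mol: taken as the cyclopentyl member's barrier less the 3-chlorophenyl member's, the gap is +4.0 kcal/mol before the change and after, no move to the tenth.

Across 206 counted pairs of 148 reactions in this class, the same change of medium moves a barrier by 0.6 kcal/mol in the median and a pair's gap by 0.4 kcal/mol, sizes without sign; eight of ten gaps move by 1.1 kcal/mol or less; counted over the 141 pairs whose gap is called in the gas phase: the same order in the conductor-like model of toluene in 137, the other order in none, too close to call in 4; this pair is among those counted.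

Should a further pair of this class come up, carry the gap over from the gas phase to the conductor-like model of toluene unchanged and allow 1.1 kcal/mol, which covers eight cases of ten; a single barrier moves further, though by less than twice as much: 0.6 kcal/mol in the median against 0.4 kcal/mol; how true the continuum model is lies outside these numbers.

Here the gap moves by 0.0 kcal/mol and so lies within the 1.1 kcal/mol that eight of ten keep; the order of the two holds, with the 3-chlorophenyl member the lower in the gas phase as in the conductor-like model of toluene.

How often such an estimate holds was counted on some computed cases of the class; for further cases it may hold less often.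

Outside that comparison, on the same geometries, the more reliable ωB97M-V/def2-TZVP gives gas-phase barriers of 22.7 kcal/mol for the 3-chlorophenyl member and 24.8 kcal/mol for the cyclopentyl member.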